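`C[C:6]1=[CH:9][CH2:4][O:8][C:5](=O)[CH2:7]1>>C[C:6]([CH:9]=[CH2:4])=[CH2:7].O=[C:5]=[O:8]`

`O=[C:5]1[CH2:7][CH:6]=[CH:9][CH2:4][O:8]1>>O=[C:5]=[O:8].[CH2:7]=[CH:6][CH:9]=[CH2:4]`

Taken from left to right as drawn, the one reaction is a retro-hetero-Diels-Alder loss of carbon dioxide from a 3,6-dihydro-2-pyranone to a diene and so is the other.

The single change between the two structures is the group on C6: a methyl group in the methyl member, a hydrogen atom in the hydrogen member. On the left-hand side of each reaction stands one molecule, a six-membered ring of C5, O8, C4, C9, C6 and C7, in which C5 carries a carbonyl oxygen and C6 and C9 share the ring's double bond. On the right-hand side stand two molecules, carbon dioxide and the diene. In both members the bonds C7-C5 and C4-O8 break, and the ring opens. C7-C6 and C9-C4 each rise to a double bond in the diene, O8-C5 rises to a double bond in carbon dioxide, and C6-C9 drops to a single bond. The changed group sits on C6 on both sides: on an atom of C7-C6 and C6-C9, and next to C7 of the broken bond C7-C5.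

Neither the kind of energy nor the medium changes: each number is an electronic reaction energy in the gas phase; at neither level is a structure relaxed again: reactants and products stand as optimised at B3LYP-D3(BJ)/def2-SVP; lower means further towards the negative; at 1.0 kcal/mol or less apart, two reaction energies are too close to call; one definition serves both members: right-hand side less left-hand side, taken between the separate, relaxed molecules of the two sides.

At M06-2X/def2-TZVP the methyl member shows a reaction energy of 2.0 kcal/mol, the hydrogen member one of 1.3 kcal/mol: a difference of 0.7 kcal/mol, too close to call.

At ωB97M-V/def2-TZVP the reaction energy of the methyl member is 2.1 kcal/mol and that of the hydrogen member 1.0 kcal/mol; the hydrogen member's reaction energy is the lower of the two, by 1.1 kcal/mol.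

On paper, the hydrogen member's reaction forwards and the methyl member's backwards add up to an exchange, whose energy is the hydrogen member's reaction energy less the methyl member's.

On going from M06-2X/def2-TZVP to ωB97M-V/def2-TZVP the reaction energy of the methyl member shifts by +0.1 kcal/mol, the one of the hydrogen member by -0.3 kcal/mol; that takes the difference from -0.7 kcal/mol to -1.1 kcal/mol: a change of 0.4 kcal/mol.

For this class the count runs over 387 pairs, which draw on 306 reactions: this change of level shifts a reaction energy by 0.3 kcal/mol and the difference within a pair by 0.3 kcal/mol, median sizes; in eight pairs out of ten the difference changes by at most 0.6 kcal/mol; for the 272 pairs that can be ranked at M06-2X/def2-TZVP, the ranking at ωB97M-V/def2-TZVP is the same in 255, reversed in none and too close to call in 17; this pair was itself counted.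

If a further pair from the class is to be judged, take the difference at ωB97M-V/def2-TZVP to be its value at M06-2X/def2-TZVP: within 0.6 kcal/mol of that value eight times out of ten; of the 272 ranked pairs the ranking survives in 255; for a single reaction energy the median shift, 0.3 kcal/mol, is not above the 0.3 kcal/mol by which a difference changes; agreement between the two settings is counted; the accuracy of either level is a separate matter.

This pair: a change of 0.4 kcal/mol in the difference, within the 0.6 kcal/mol that covers eight pairs in ten; the call is too close at M06-2X/def2-TZVP; at ωB97M-V/def2-TZVP the lower reaction energy belongs to the hydrogen member.

How often such an estimate holds was counted on some computed cases of the class; for further cases it may hold less often.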